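The bonds that have to be made and broken are read off the drawn reaction, `C[C:5]1([N+:7](=[O:2])[O-:8])CCCCC[CH2:1]1>>C[C:5]1=[CH:1]CCCCC1.[N:7](=[O:2])[OH:8]`. As drawn, from left to right, this step is a five-centre loss of nitrous acid from a nitroalkane. On the product side H1-O8 is new, while H1-C1 and C5-N7 are gone: one bond forms and two break. The left side is a single molecule, `C[C:5]1([N+:7](=[O:2])[O-:8])CCCCC[CH2:1]1`, a seven-membered carbon ring that carries a methyl group and a nitro group on the same ring carbon, C5. C1 is the ring methylene carbon bonded to C5, and H1 is one of its two hydrogens. The nitro group is attached to C5 through its nitrogen, N7, which bears a formal positive charge. O2 is drawn with a double bond to N7, and O8 with a single bond to N7 and a formal negative charge. In the reactant the atoms O8, N7, C5, C1 and H1 stand in one chain, and H1-O8 joins the two ends of that chain. The right side is two molecules. One is `C[C:5]1=[CH:1]CCCCC1`, a methylcycloheptene, in which C1-C5 rises to a double bond and C1 carries one hydrogen. The other is `[O:2]=[N:7][OH:8]`, nitrous acid, with the former H1 on O8 and no formal charge on any atom. Geometries, harmonic frequencies and energies are all computed at B3LYP-D3(BJ)/def2-SVP in the gas phase; the two reaction energies told here are taken between the separate, relaxed molecules of the two sides, as the product side's energy less the reactant side's; throughout this class one molecule becomes two; 298.15 K, every species an ideal gas at 1 atm; the entropy term means minus the temperature times the entropy of the product side less that of the reactant side, so lost entropy shows as a plus. In electronic energy the reaction energy is 25.0 kcal/mol, in free energy 8.2 kcal/mol: this step's correction comes to -16.8 kcal/mol. The entropy term alone comes to -13.5 kcal/mol: two molecules move and turn freely where one did, and what was vibration is now free motion; zero-point energy and thermal enthalpy make up the other -3.3 kcal/mol of the correction. Across all classes, over 8,900 computed steps in which one molecule becomes two (none larger than 27 non-hydrogen atoms), -15.2 kcal/mol is the median correction, and from -17.1 kcal/mol to -13.4 kcal/mol lie four in five; for a step whose class is not counted, that gives the rule by the count of molecules: electronic reaction energy less 15.2 kcal/mol, margin 1.9 kcal/mol. The margin is too narrow for some kinds of splitting, though, which take off about 18 kcal/mol. In this one class 94 steps are counted: median correction -16.6 kcal/mol, four fifths of them between -17.7 kcal/mol and -15.7 kcal/mol; this step lies inside that range. Knowing the class sharpens the estimate: take 16.6 kcal/mol off the electronic reaction energy of a further step to reach the one in free energy, margin 1.1 kcal/mol (how far that range reaches from its median: at least four in five of the counted steps stay within that margin); it is the correction's spread that the margin measures: how accurate the reaction energy is at this level is another matter. For this step the estimate by the count of molecules is 9.8 kcal/mol, the computed value 8.2 kcal/mol: 1.6 kcal/mol away, inside the count's margin of 1.9 kcal/mol. Worked with the class's median, 25.0 kcal/mol less 16.6 kcal/mol comes to 8.4 kcal/mol, which lies 0.2 kcal/mol from the computed 8.2 kcal/mol, inside the class's margin of 1.1 kcal/mol; the nearer estimate is the class's.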